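Notes to self on this step, groups at the reacting atoms to start with. The alkyne `CO[C:8]#[CH:1]` has a methoxy group on C8, bound through its oxygen, and one hydrogen on C1, the terminal carbon. The borane `N#CCO[BH:6]OCC#N` has H6 on B6 plus two cyanomethoxy groups, each a methylene carrying a cyano group and joined to boron through oxygen. The product side is one molecule, `CO/[CH:8]=[CH:1]/[B:6](OCC#N)OCC#N`. As drawn, from left to right, this step is a hydroboration of an alkyne by a free monomeric borane, boron and hydrogen adding to one side over four centres. Two bonds are new there: C1-B6 and C8-H6. One bond is gone: B6-H6. H6 passes from B6 to C8. C1-C8, drawn triple in the alkyne, is drawn double in the product. C1 now carries boron and its hydrogen. C8 carries the methoxy oxygen and the former H6. B6 stands bonded to C1 and to the two oxygens of the cyanomethoxy groups. Across C1-C8 the methoxy group and boron are drawn on opposite sides, which puts H6 and boron on the same side. Reaction energies are differences between the separate, relaxed molecules of the two sides; the geometries come from B3LYP-D3(BJ)/def2-SVP and stay the same at both levels; electronic energies in the gas phase are used throughout. For this step the calculation gives a reaction energy of -68.3 kcal/mol at B3LYP-D3(BJ)/def2-SVP and of -63.8 kcal/mol at B3LYP-D3(BJ)/def2-TZVP: the reaction energy shifts by +4.5 kcal/mol. In this class, with 104 steps counted, the median shift is +4.4 kcal/mol and eight of ten fall between +4.0 kcal/mol and +5.3 kcal/mol; this step, one of those counted, lies inside that span. For a further step in this class, the estimate of the reaction energy at B3LYP-D3(BJ)/def2-TZVP is the value at B3LYP-D3(BJ)/def2-SVP plus 4.4 kcal/mol, give or take 0.9 kcal/mol, as far as that span reaches from the median; what the margin covers is the shift's spread among the counted steps, not the error of either level. For this step the rule yields -68.3 kcal/mol plus 4.4 kcal/mol, that is -63.9 kcal/mol, against -63.8 kcal/mol at B3LYP-D3(BJ)/def2-TZVP; the difference, 0.1 kcal/mol, is inside the margin.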